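`COC(=O)CC[C@@H:9]([CH2:1]C)[O:3][C:6](SC)=[S:7]>>COC(=O)CC/[CH:9]=[CH:1]\C.CS[C:6](=[O:3])[SH:7]`

`CS[C:6]([O:3][C@H:9](CC=O)[CH2:1]C)=[S:7]>>C/[CH:1]=[CH:9]\CC=O.CS[C:6](=[O:3])[SH:7]`

Each of the two reactions drawn here, read from left to right, is a Chugaev elimination.

A single group distinguishes the two reactants: the (methoxycarbonyl)methyl member carries a (methoxycarbonyl)methyl group at the position where the formyl member carries a formyl group. Each reactant is a xanthate of a secondary alcohol. O3 links the secondary carbon C9 to the thiocarbonyl carbon C6, and C6 also bears the double-bonded sulfur S7 and a methylthio group. C9 has two carbon neighbours outside that unit: C1, a methylene carbon that holds H1 and a methyl group, and an unlabelled methylene carbon. The changed group is attached to this unlabelled carbon, and it stands one carbon away from C9, outside the reacting atoms.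

The reacting atoms are H1, C1, C9, O3, C6 and S7 in both members, and they form a ring of six atoms at the transition state. H1-S7 forms, H1-C1 breaks and C9-O3 breaks. As drawn, C1-C9 rises to a double bond, O3-C6 rises to a double bond and C6-S7 drops to a single bond. The alkene product of the (methoxycarbonyl)methyl member is `C/[CH:1]=[CH:9]\CCC(=O)OC`, and that of the formyl member is `C/[CH:1]=[CH:9]\CC=O`; each keeps the changed group. The second product, common to both, is `CS[C:6](=[O:3])[SH:7]`, in which S7 holds the former H1 and O3 is the carbonyl oxygen on C6.

One set of geometries, from B3LYP-D3(BJ)/def2-SVP, serves both levels; both members' barriers are counted from the reactant at its lowest located minimum; the barriers are given in electronic energy, in the gas phase; at 1.0 kcal/mol or less a gap counts as too close to call.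

The (methoxycarbonyl)methyl member comes to a barrier of 34.7 kcal/mol at B3LYP/def2-SVP, the formyl member to one of 38.3 kcal/mol: the two lie 3.6 kcal/mol apart, and the (methoxycarbonyl)methyl member has the lower barrier.

At B3LYP-D3(BJ)/def2-SVP, the (methoxycarbonyl)methyl member has a barrier of 36.3 kcal/mol and the formyl member one of 38.5 kcal/mol; the gap is 2.2 kcal/mol, and the lower barrier is the (methoxycarbonyl)methyl member's.

With the change of level the (methoxycarbonyl)methyl member's barrier moves by +1.6 kcal/mol and the formyl member's by +0.2 kcal/mol; the gap, the formyl member's barrier less the (methoxycarbonyl)methyl member's, goes from +3.6 kcal/mol to +2.2 kcal/mol: a move of 1.4 kcal/mol.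

Across 119 counted pairs of 134 reactions in this class, a barrier's move has a median size of 0.6 kcal/mol, a gap's move one of 1.2 kcal/mol, and eight of ten gaps move by no more than 2.2 kcal/mol; of the 89 pairs whose gap is called at B3LYP/def2-SVP, the order at B3LYP-D3(BJ)/def2-SVP is the same in 65, the reverse in 2 and too close to call in 22; this pair is one of those counted.

Where a further pair of the class comes in, carry the gap over from B3LYP/def2-SVP to B3LYP-D3(BJ)/def2-SVP unchanged and allow 2.2 kcal/mol, which covers eight cases of ten; a barrier's own median move, 0.6 kcal/mol, does not exceed a gap's 1.2 kcal/mol; how true either level is lies outside these numbers.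

Worked on this pair: a move of 1.4 kcal/mol, within the allowance of 2.2 kcal/mol; the pair's order holds: the (methoxycarbonyl)methyl member has the lower barrier at B3LYP/def2-SVP and at B3LYP-D3(BJ)/def2-SVP.

How often such an estimate holds was counted on some computed cases of the class; for further cases it may hold less often.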